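How high is the barrier for this step, and how close did a forecast made from the structures alone come?

Let us begin with what the forecaster had in front of it. It could see the structures, the bonds that change, the level of theory and the medium, and it could see no number of the calculation. You can read the same drawing yourself. The reaction as drawn is `C[C@:11](SCC)([NH2+:2]C1CCN(c2c3c(c(C)c(cc3)OCc3cnccc3)oc(=O)c2)CC1)[O-:4].[nH:1]1[c:10](=[O:5])cccc1>>c1(N2CCC([NH:2][C@@:11](C)([OH:4])SCC)CC2)cc(=O)oc2c1ccc(c2C)OCc1cccnc1.[OH:5][c:10]1cccc[n:1]1`. In kind, the step is a proton relay by way of 2-pyridone which converts a zwitterionic tetrahedral adduct into the neutral one.

Look at the substrate on the left. C11 bears a sulfur with an ethyl group, a methyl group, O4 and N2. O4 carries a formal negative charge, and N2 carries a formal positive charge and H2. N2 also bears a six-membered ring that holds one nitrogen, and the rest of the substrate lies beyond that ring. In the pyridone, N1 carries H1 and C10 carries O5. On the right, O4 carries the former H1, O5 carries the former H2, and neither N2 nor O4 has a formal charge. Two bonds form, O4-H1 and H2-O5. Two bonds break, N2-H2 and N1-H1.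

Now for the forecaster's reasoning, energy first. The forecaster reasoned that the separated charges of the substrate would be very poorly stabilised in the gas phase. It argued that neutralising them would release a great deal of energy, so the step should be strongly downhill. The forecaster reasoned that the intrinsic barrier would be small for transfers between electronegative atoms in a tight ring. It also expected the driving force to shrink that barrier further.

The geometry came next in its thinking. The forecaster judged O4 to be by far the strongest base present. H1 should therefore move first and sit largely on O4 at the saddle point. The forecaster reasoned that the ammonium would be a weaker acid than the alkoxide would be a base. The motion of H2 toward O5 should therefore come behind that of H1. The forecaster thought the basicity of O5 would grow as the pyridone gave up H1. It pictured the bond from H2 to O5 as partly formed at the transition state.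

Now we can turn to the calculation. One convention applies to every energy below: values are gas-phase free energy (low modes treated after Grimme, 1 atm and 298 K), counted from the reactant-side minimum; in that minimum the molecules lie together as one complex. Both energies and geometries were produced by the neural network potential OrbMol v2.

Take the energy of the whole step to begin with, which comes to a -5.3 kcal/mol reaction energy, from the first minimum to the last, with the products still together as one complex. For the height of the step itself, the calculation finds a 1.8 kcal/mol barrier. The blind forecast of 3.0 kcal/mol for the barrier was 1.2 kcal/mol too high. One conformer and arrangement of the partners was followed, and a lower one may exist.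

Now the geometry, with the bonds that break. The reactant shows an N2-H2 distance of 1.04 Å at the reactant end and an N1-H1 distance of 1.06 Å at the path's reactant end. At the transition state, N2-H2 in the transition structure, 1.08 Å, is shorter than N1-H1, 1.25 Å.

Bond orders give a second measure of the same picture. The Wiberg bond orders were computed with GFN2-xTB. For the bonds that break, the saddle point has N2-H2 with a bond order of 0.74 at the transition state and N1-H1 with a bond order of 0.47. For the bonds that form, the same structure has O4-H1 with a bond order of 0.41 and H2-O5 with a bond order of 0.15. Among the carbon-oxygen bonds, it has C11-O4 with a bond order of 1.19 and O5-C10 with a bond order of 1.42.

The forming bonds need a reference before we judge their lengths. The product has O4-H1 of length 0.99 Å at the path's product end and an H2-O5 distance of 1.00 Å at the path's end. Back at the saddle point, the computed structure has O4-H1 of length 1.23 Å in the transition structure. The forecast of 1.10 Å for O4-H1 proved 0.13 Å too short. The other forming bond in that structure shows H2-O5 at 1.56 Å in the transition structure. The guess of 1.30 Å for H2-O5 lay 0.26 Å too short. The potential imitates ωB97M-V with def2-TZVPD. A shift fitted to DFT on steps of this kind lowered the energy of the saddle point by three tenths of a kcal/mol.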